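The forecaster saw only the drawn structures, the list of bonds that change, the method and the medium; no energy, length or bond order of the calculation was available to it. The step is `[H]/N=[C:2](/N)[C:4](=C)C/[C:9](O)=[CH:7]\C>>[H]/N=[C:2](/N)[C@H:7](C)[C@:9]1(O)C[C:4]1=C`. In the reactant `[H]/N=[C:2](/N)[C:4](=C)C/[C:9](O)=[CH:7]\C`, the amidine carbon C2 is bonded to C4, which carries a terminal methylene group. A methylene bridge joins C4 to C9, the hydroxyl-bearing carbon of an enol whose other alkene carbon is C7. In the product `[H]/N=[C:2](/N)[C@H:7](C)[C@:9]1(O)C[C:4]1=C`, C2 is bonded to C7, and C9, the bridging methylene and C4 make up a three-membered ring. Between the two drawings C2-C4 breaks, C2-C7 forms and C9-C4 forms. The double bond C9-C7 drops to a single bond. The four reacting atoms C2, C4, C9 and C7 make up a four-membered ring at the transition state.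

The forecaster pictured a single event in which C7 attacks C2 while C9 bonds to C4 and C2 lets go of C4. It reasoned that the gain from turning a pi bond into a sigma bond would be spent on the small ring and on lost conjugation of the enol and the amidine. The forecaster concluded that the product should lie close to the reactant, and that the transition state should therefore be central. The barrier was expected to be high, since the forecaster thought that three bonds would reorganise in one constrained ring-like arrangement with a three-membered ring being built. It reasoned further that the migrating amidine carbon would have no strong polar driving force in the gas phase. For the geometry, both forming bonds were expected to be partly made but long. The forecaster thought that C2-C7 would be the longer of the two because it involves the sliding group, and that C9-C4 would be somewhat shorter because it closes between nearby carbons.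

The geometry comes before the energies. The saddle point of the calculation shows lengths of 2.11 Å for C9-C4 and 1.71 Å for C2-C7 and 2.02 Å for C2-C4 at the transition state. On the two forming bonds: C2-C7 at the transition state, 1.71 Å, is shorter than C9-C4, 2.11 Å. Lengths alone do not tell what share of its change each bond has made, and for that a definition is needed: by bond order is meant the Wiberg bond order in the IAO basis, by charge the IAO charge, at B3LYP-D3(BJ)/def2-SVP on the data set's geometries. On the forming bonds, the calculation gives that C2-C7 has made 78% of its change in bond order at the transition state, and C9-C4 has made 31% of its change in bond order. For the breaking bond, C2-C4 has made 53% of its change in bond order. The former double bond of the enol appears as C9-C7 with a bond order of 1.10. Averaged over the set, the three forming and breaking bonds have made 54% of their change in bond order on average, and the calculation gives a synchronicity of 0.78 at the transition state. The charges found on the migrating pair are 0.26 e on C2 at the transition state and -0.17 e on C7.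

The question of height needs a convention: barriers are counted from the reactant as the data set optimised it on its own; unless something else is named they are given in electronic energy, in the gas phase, at B3LYP-D3/TZVP. The saddle point and the energies, at B3LYP-D3/TZVP, come from the RGD1 data set, which assigned the saddle point to this reaction with a trained classifier and reports no path followed from it at a DFT level; ours, on the data set's geometries, are the bond orders and charges, at B3LYP-D3(BJ)/def2-SVP. The calculation gives a barrier in electronic energy at B3LYP-D3/TZVP in the gas phase (above the reactant as the data set optimised it on its own) that comes to 92.2 kcal/mol. Between the two sides it gives a 20.0 kcal/mol reaction energy in electronic energy at B3LYP-D3/TZVP in the gas phase (between the molecules of the two sides, each as the data set optimised it on its own). At this level the calculation puts the product higher, relative to the reactant, than was forecast. For the back reaction it gives a reverse barrier of 72.2 kcal/mol in electronic energy at B3LYP-D3/TZVP in the gas phase (above the product as the data set optimised it on its own).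

The verdicts are taken item by item. On the position of the transition state: the blind forecast that the transition state would be central holds: the saddle point is central. On the ring-closing bond: the blind forecast of 2.10 Å for C9-C4 at the transition state came out 0.01 Å too short, which counts as a hit. On the bond to the migrating carbon: the forecast of 2.20 Å for C2-C7 came out 0.49 Å too long. On the barrier: the blind forecast of 40.0 kcal/mol for the barrier in electronic energy at B3LYP-D3/TZVP in the gas phase (above the reactant as the data set optimised it on its own) came out 52.2 kcal/mol too low.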